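`CO[C:2]1=[CH:1][CH2:10][CH2:11][CH:6]=[C:7]1C.N#C/[CH:13]=[CH:4]\C#N`

At the reactant end of the path, H10 is bonded to C10 and H11 to C11, and a double bond joins C13 and C4. The reaction as drawn is `CO[C:2]1=[CH:1][CH2:10][CH2:11][CH:6]=[C:7]1C.N#C/[CH:13]=[CH:4]\C#N>>CO[c:2]1[cH:1][cH:10][cH:11][cH:6][c:7]1C.N#C[CH2:13][CH2:4]C#N`. As drawn, from left to right, this step is a transfer of two hydrogens from a dihydroarene to an alkene, drawn as one step. The ring of `CO[C:2]1=[CH:1][CH2:10][CH2:11][CH:6]=[C:7]1C` has six members: C2 bears a methoxy group, C7 bears a methyl group, and C10 and C11 are neighbouring ring carbons with two hydrogens each. C2 is double-bonded to C1 and C7 to C6, while C1 is joined to C10 and C6 to C11. The alkene `N#C/[CH:13]=[CH:4]\C#N` bears one cyano group on C13 and one on C4, and each of these two carbons also bears one hydrogen. H10 passes from C10 to C13, and H11 passes from C11 to C4. Two bonds form, H10-C13 and H11-C4; two break, H10-C10 and C11-H11. C13-C4 drops to a single bond, which leaves C13 and C4 as the two methylene carbons of `N#CCCC#N`. The ring of `CO[c:2]1[cH:1][cH:10][cH:11][cH:6][c:7]1C` is a benzene ring, with the methoxy group on C2 and the methyl group on C7.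

For the energies along the way, unless something else is named, barriers are counted from the complex of the two partners and given in electronic energy, in the gas phase, at B3LYP-D3(BJ)/def2-SVP. For the changing bonds, by bond order is meant the Wiberg bond order in the IAO basis. The atoms to look at are H10 and H11, with their old neighbours C10 and C11 and their new neighbours C13 and C4. 5% into the stretch of the path in which the bonds change, the electronic energy at B3LYP-D3(BJ)/def2-SVP in the gas phase stands at 11.6 kcal/mol above the complex of the two partners; H10-C13 is 1.95 Å long (bond order 0.06), H11-C4 is 2.08 Å long (0.04), H10-C10 is 1.11 Å long (0.87), C11-H11 is 1.11 Å long (0.89).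

Where does the transition state lie on this stretch? The transition state is reached at 45% of the stretch of the path in which the bonds change. The transition state carries a barrier that comes to 24.8 kcal/mol in electronic energy above the complex of the two partners at B3LYP-D3(BJ)/def2-SVP in the gas phase. Beside it stands a barrier that comes to 34.2 kcal/mol in electronic energy above the complex of the two partners at ωB97M-V/def2-TZVP//B3LYP-D3(BJ)/def2-SVP in the gas phase. The two bonds that form end on C13 and C4. Which of them has come further at the transition state? H10-C13 is further along than H11-C4 at the transition state. The two bonds that break start from C10 and C11. Which of them has come further there? At the transition state, H10-C10 is further along than C11-H11. And how far have the bond changes come on average? Judged by how far the bond changes have come at the transition state, 37% on average (under 40% early, over 60% late), the transition state is early; the per cent of the stretch says where it lies on the way, which is another measure.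

Do the bonds at C10 and C11 change together or one after the other? Along the path H10-C10 changes before C11-H11. At what point of the stretch is each of these two bonds half changed? H10-C10 is half changed at 44% of the stretch of the path in which the bonds change, and C11-H11 is half changed at 63% of that stretch. Do C11-H11 and H11-C4 change together or one after the other? Along the path C11-H11 and H11-C4 change together. Along the path the bonds change in one stage.

The next atoms to look at are C13 and H10, and then C4 and H11. 49% into the stretch of the path in which the bonds change, the electronic energy at B3LYP-D3(BJ)/def2-SVP in the gas phase stands at 24.1 kcal/mol above the complex of the two partners; H10-C13 is 1.27 Å long (bond order 0.57), H11-C4 is 1.76 Å long (0.21), H10-C10 is 1.49 Å long (0.32), C11-H11 is 1.20 Å long (0.69). The path goes on beyond the point at 49% of that stretch: the energy there is still 62.3 kcal/mol above the minimum at the product end of the path. The step has a reaction energy that comes to -38.2 kcal/mol in electronic energy between the minima at the two ends of the path at B3LYP-D3(BJ)/def2-SVP in the gas phase.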